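Look at the groups around the reacting atoms as you read the reaction: `C=[C:9](C)[CH:6]=O.[H]/N=[C:8](/C)[NH2:4]>>[H]/N=[C:8](/C)[C:9](=C)C.O=[CH:6][NH2:4]`. The steps of one class all share one pattern of changing bonds between the same elements; in this step a carbon-carbon bond forms, a carbon-nitrogen bond forms, a carbon-carbon bond breaks and a carbon-nitrogen bond breaks; the members are steps that start from two molecules, taken from a public data set and computed anew. Membership goes by the changing bonds and by which of them share an atom, not by what else the molecules bear; the largest member has 10 non-hydrogen atoms.

What do you have on the left? One molecule, `C=[C:9](C)[CH:6]=O`, is an aldehyde: C6 is the formyl carbon, with its hydrogen and its doubly bonded oxygen, and it hangs on C9. C9 is an alkene carbon that bears a methyl group and, through its double bond, a methylene end. The partner, `[H]/N=[C:8](/C)[NH2:4]`, is an amidine. Its carbon C8 bears a methyl group, a doubly bonded nitrogen with one hydrogen, and the amino nitrogen N4, which carries two hydrogens. Which bonds change? C9-C6 breaks and C8-N4 breaks, one single bond in each molecule. C8-C9 forms and N4-C6 forms, and the two molecules trade partners. Where do these atoms meet? At the saddle point C8, C9, C6 and N4 form a ring of four atoms. And what is new on the right? In `[H]/N=[C:8](/C)[C:9](=C)C`, C8 bears the alkene carbon C9 in place of the amino group, and in `[NH2:4][CH:6]=O`, which is formamide, C6 bears the amino nitrogen N4 in place of C9.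

Both barriers count from the separated molecules, at B3LYP-D3(BJ)/def2-SVP, with geometries and harmonic frequencies of that level, as ideal gases at 298.15 K and 1 atm each; in this class two molecules meet at the saddle point. From electronic to Gibbs free energy a barrier adds three changes: zero-point energy, thermal enthalpy, and entropy times minus the temperature. In free energy the barrier of this step reads 88.2 kcal/mol, in electronic energy 75.0 kcal/mol: they differ by the correction, +13.2 kcal/mol. At the saddle point the two partners travel and tumble as one body; the free motion that is lost shows in the entropy term, +13.7 kcal/mol by itself. Four in five of 34 counted steps of the class show a correction from +12.4 kcal/mol to +15.6 kcal/mol, median +13.6 kcal/mol; this step's correction lies inside that range. An estimate for a further step of the class: its electronic barrier and 13.6 kcal/mol on top, give or take 2.0 kcal/mol; at least four counted steps in five bear that out. Here: 88.6 kcal/mol by the sum, 88.2 kcal/mol by the calculation: 0.4 kcal/mol apart, inside the margin.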